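Which bonds change in this step, and what margin do I keep on its barrier when I meet a further step of the same sort?

Start with the groups on the reacting atoms in `C=[N:6]/C=[C:2](/C)[C:9](=C)C>>C=[N+:6](/C=[C-:2]/C)[C:9](=C)C`. A carbon-nitrogen bond forms and a carbon-carbon bond breaks: this pattern the step shares with the other members of its class, steps that start from one molecule, all from two public data sets, all recomputed at one level. For the class it counts which bonds change and which of them share an atom, nothing else in the molecule; no member has more than 10 non-hydrogen atoms.

The reactant is one open chain and carries no formal charge. At one end a methylene carbon is double-bonded to N6, and N6 has a single bond to a methine carbon, which is double-bonded to C2. C2 carries a methyl group and, as its third neighbour, C9. C9 is the central carbon of an isopropenyl group: it has a double bond to a methylene end and a single bond to a methyl group. N6 and C2 are both neighbours of that one methine carbon, and they stand two bonds apart along the chain. In the step, C2-C9 breaks and C9-N6 forms, and the isopropenyl group is attached to N6. What is new in the product `C=[C:9](C)[N+:6](=C)/C=[C-:2]/C` is the C9-N6 bond: N6 now bears three carbon neighbours and a formal positive charge, and C2, left with its methyl group and its double bond to the methine carbon, bears a formal negative charge.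

The two barriers are taken from the minimum at the reactant end of the path; one level serves throughout, B3LYP-D3(BJ)/def2-SVP, for geometries and harmonic frequencies too; free energies are for an ideal gas at 1 atm, 298.15 K; in this class one molecule passes through the saddle point. A Gibbs free energy of activation adds to the electronic barrier the changes in zero-point energy, thermal enthalpy and, times minus the temperature, entropy. -2.9 kcal/mol: that is the correction of this step, whose barrier is 82.0 kcal/mol in electronic energy and 79.1 kcal/mol in free energy. 250 steps of the class are counted: their median correction is -2.0 kcal/mol, and four of five run from -3.3 kcal/mol to -1.3 kcal/mol; this step's correction lies inside that range. A margin of 1.3 kcal/mol around the electronic barrier less 2.0 kcal/mol took in at least four in five of these steps: keep it for a further step. On this step the rule predicts 80.0 kcal/mol, the calculation finds 79.1 kcal/mol, 0.9 kcal/mol away, inside the margin.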